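`c1c2c[c:4]([C:3]([N:6]([CH:2]3CCNCC3)[CH:1]3CCC3)=[O:5])ccc2ccc1`

A cyclobutyl ring and a piperidine ring both hang on N6, each through a ring carbon, C1 and C2. At the other end of the moving bond, C3 carries O5 and, through C4, a naphthyl ring. Here is the molecule: `c1c2c[c:4]([C:3]([N:6]([CH:2]3CCNCC3)[CH:1]3CCC3)=[O:5])ccc2ccc1`. The moving part is C3-N6, the bond between the carbonyl carbon and that nitrogen. The step is a turn about the carbon-nitrogen bond in a tertiary amide. Start and end carry the same bonds, and I follow only the turn. A neural network potential named OrbMol v2 provided both energies and geometries.

A forecaster gave a blind estimate; it saw the structures, the kind of step and a remark on the starting form, and no number. The forecaster reasoned that C3-N6 lost its partial double-bond character at the saddle, where the nitrogen lone pair lay perpendicular to the carbonyl π system and the nitrogen pyramidalised, and it stretched the axis accordingly, a touch further for the two branched groups crowding N6. It began the barrier from a simple aromatic dialkyl amide, a moderate case, and took some off in the gas phase, where nothing stabilised the polar planar form. It judged that the naphthyl ring, though twisted out of the carbonyl plane, still donated some electron density to the carbonyl and weakened the amide resonance a little. It also saw real strain in the planar form between the two secondary carbons C1 and C2, and against the ring and O5, and expected the saddle to release much of it, which took the barrier down further. For the two rotamers it reasoned that O5 was the smaller neighbour, so the larger piperidine ring at C2 belonged beside it, with the compact cyclobutyl ring facing the naphthyl ring. It therefore took the start as the better rotamer and placed the end slightly above it.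

OrbMol v2 stands in for ωB97M-V in def2-TZVPD. I start with the axis itself. C3-N6 runs from 1.37 Å through 1.43 Å at the top of the barrier to 1.36 Å. For the axis at the transition state the guess stood at 1.44 Å, 0.01 Å too long. Next I check N6 and the bonds around C3. The angle sum at N6 goes from 360° in the starting form to about 345° at the top of the barrier and to 358° in the final form. C3-O5 stands at 1.21 Å at the top of the barrier, against 1.22 Å in the starting form and 1.22 Å in the final form. C3-C4 is 1.49 Å at the top of the barrier, against 1.50 Å in the starting form and 1.50 Å in the final form. Then I follow the two groups on N6. At the top of the barrier the dihedral angle O5-C3-N6-C1 comes to 68°; it is about 160° in the starting form and about 5° in the final form. The dihedral angle O5-C3-N6-C2 reads -69° at the top of the barrier, against about -15° in the starting form and about -160° in the final form. At the top of the barrier both groups on N6 lean toward O5, one on each face of the carbonyl plane. The side of O5 is held by C2 in the starting form and by C1 in the final form. I also check the neighbours. C3-C4 turns as well on the way, and the group joined through N6-C1 turns as well.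

Now the energies. The measure is gas-phase electronic energy, from the starting form. I get a barrier of 9.8 kcal/mol. The barrier belongs to one starting conformer. I note 11.6 kcal/mol for the reverse step. Only one of the two paths over the top was followed. The second minimum sits 1.8 kcal/mol below the first. I hold the forecast against these numbers. On the barrier the forecaster named 13.2 kcal/mol, which is 3.4 kcal/mol too high. The guess of 0.6 kcal/mol for the end minus the start lay 2.4 kcal/mol too high.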